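Notes to self on the hydrazide exchange, starting from what is drawn. The reactant `O=[CH:1][NH:4]N[C:9](=O)[OH:7]` is an open chain. C1 is a formyl carbon: it bears a hydrogen, a doubly bonded oxygen, and N4. N4 carries a hydrogen and is joined to a second nitrogen, which in turn holds C9. C9 is a carboxyl carbon with its own doubly bonded oxygen and the hydroxyl oxygen O7. The products are `O=[CH:1][OH:7]` and the three-membered ring `O=[C:9]1N[NH:4]1`.

Four bonds change. N4-C9 forms, and that closes the ring of C9 and the two nitrogens. C1-O7 forms, which hands the hydroxyl group to the formyl carbon. C9-O7 breaks and N4-C1 breaks. The reacting atoms C1, N4, C9 and O7 make a ring of four atoms at the transition state.

What would one expect from the structures alone? The forecaster reasoned that a four-center exchange should be intrinsically hard, and that closing a small ring should add to the cost, so it expected a very high barrier. The forecaster argued that the product side should lie well above the reactant, so the transition state was expected to be late. On the sequence, the forecaster pictured the lone pair on N4 attacking the carboxyl carbon at the outset, and it thought that the departure of the hydroxyl oxygen would come only afterwards. It expected the old amide bond to give way at the very end. The forecaster concluded that the new bond from nitrogen would change before the old one, and that the path would run in two stages, an addition-like part and then the oxygen transfer with ring closure.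

Conventions before any numbers. For bonding, charges are IAO charges and bond orders are Wiberg bond orders in the IAO basis. For energies, unless something else is named, an energy here is an electronic energy at B3LYP-D3(BJ)/def2-SVP in the gas phase, and a barrier is counted from the minimum at the reactant end of the path.

Now along the path. Where do the four reacting atoms stand at the reactant end of the stretch, and what is the energy there? The calculation gives that at 2% of the stretch of the path in which the bonds change the electronic energy at B3LYP-D3(BJ)/def2-SVP in the gas phase is 44.6 kcal/mol above the minimum at the reactant end of the path, with N4-C9 at 2.04 Å (bond order 0.08), C1-O7 at 2.20 Å (0.06), C9-O7 at 1.37 Å (1.01), N4-C1 at 1.41 Å (1.07).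

Next thing to look for is the top. The calculation gives that the transition state comes at 53% of the stretch of the path in which the bonds change. The pair of bonds at C9 deserves a look there: C9-O7 and N4-C9 are about equally far along at the transition state. The climb itself comes out as a barrier of 93.4 kcal/mol in electronic energy above the minimum at the reactant end of the path at B3LYP-D3(BJ)/def2-SVP in the gas phase. Right beside it, on the same geometries, the calculation gives a barrier of 91.6 kcal/mol in electronic energy above the minimum at the reactant end of the path at ωB97M-V/def2-TZVP//B3LYP-D3(BJ)/def2-SVP in the gas phase.

Then the product end, where the thing to check is the two new bonds against the two old ones. The calculation gives that at 99% of the stretch of the path in which the bonds change the electronic energy at B3LYP-D3(BJ)/def2-SVP in the gas phase is 65.8 kcal/mol above the minimum at the reactant end of the path, with N4-C9 at 1.39 Å (bond order 0.98), C1-O7 at 1.37 Å (1.03), C9-O7 at 2.42 Å (0.02), N4-C1 at 2.18 Å (0.12).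

Now the verdicts, one by one. On the height: the blind forecast of 55.0 kcal/mol for the barrier in electronic energy above the minimum at the reactant end of the path at B3LYP-D3(BJ)/def2-SVP in the gas phase came out 38.4 kcal/mol too low. On where the top lies: the blind forecast that the transition state would be late does not hold: judged by how far the bond changes have come, the transition state is central. On the course of the path: the forecast that the path would run in two stages does not hold: the path runs in one stage. On the sequence of the two bonds at N4: the forecast that N4-C9 would change before N4-C1 along the path stays open: the calculation does not settle it.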